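Which groups sit at the reacting atoms in `N[CH:3]1CC1C=O.O=[C:5]=[NH:8]>>N[C:3]1([C:5](=O)[NH2:8])CC1C=O`? C3 is a carbon of a three-membered ring. It bears an amino group and H3, and its two ring neighbours are a methylene group and a carbon that carries a formyl group. C5 is the central carbon of isocyanic acid, doubly bonded to an oxygen and to N8, and N8 bears one hydrogen of its own.

A carbon-carbon bond forms, a hydrogen-nitrogen bond forms, a carbon-hydrogen bond breaks and a carbon-nitrogen double bond becomes a single bond: this pattern the step shares with the other members of its class, steps that start from two molecules, all from a public data set, all recomputed at one level. Membership goes by the changing bonds and by which of them share an atom, not by what else the molecules bear; the largest member has 10 non-hydrogen atoms.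

Which atoms change partners? Two bonds form, C3-C5 and N8-H3, and one breaks, C3-H3. C5-N8 drops to a single bond. H3 is the atom that passes from one molecule to the other, from C3 to N8, while C3 and C5 join the two molecules. At the saddle point the reacting atoms C3, H3, N8 and C5 form a ring of four atoms.

What is new in `[NH2:8][C:5](=O)[C:3]1(N)CC1C=O`? C3 bears a primary amide group through C5 in place of H3. C5 is the carbonyl carbon of that amide group, and N8 is its nitrogen, with two hydrogens, the former H3 among them.

Both barriers count from the separated molecules, at B3LYP-D3(BJ)/def2-SVP in the gas phase, with geometries and harmonic frequencies of that level; in this class two molecules meet at the saddle point. To the electronic barrier is added the change in zero-point energy, the energy that a molecule's vibrations keep even at absolute zero. With zero-point energy the barrier of this step reads 57.5 kcal/mol, in electronic energy 58.6 kcal/mol: they differ by the correction, -1.1 kcal/mol. 75 steps counted for the class: a median correction of -1.8 kcal/mol, four in five between -2.5 kcal/mol and -0.5 kcal/mol; this step's correction lies inside that range. For a further step of the class: its electronic barrier less 1.8 kcal/mol, margin 1.3 kcal/mol: enough in at least four of five counted steps. 58.6 kcal/mol less 1.8 kcal/mol leaves 56.8 kcal/mol; computed: 57.5 kcal/mol; the gap, 0.7 kcal/mol, lies inside the margin.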